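`[CH:8]#[N+:9][S-:3].CN(C)C(=O)[CH:4]=[C:7](C)C>>CN(C)C(=O)[C@@H:4]1[S:3][N:9]=[CH:8][C:7]1(C)C`

`[CH:8]#[N+:9][S-:3].C[C:7](C)=[CH:4]CC#N>>C[C:7]1(C)[CH:8]=[N:9][S:3][C@@H:4]1CC#N`

Read from left to right, both reactions drawn here are of one class: each is a 1,3-dipolar cycloaddition of a nitrile sulfide to an alkene.

The one change between the two structures is the group on C4. The dimethylcarbamoyl member carries a dimethylcarbamoyl group there, joined to C4 through its carbonyl carbon. The cyanomethyl member carries a cyanomethyl group, joined to C4 through its methylene carbon, and the cyano group stands on that methylene carbon. Everything else in the starting materials is shared. The nitrile sulfide is a chain of three atoms, C8, N9 and S3, with a hydrogen on C8, a formal positive charge on N9 and a formal negative charge on S3. Each alkene has its double bond between C7 and C4; C7 bears two methyl groups, and C4 bears one hydrogen and the changed group. In both reactions two bonds form, C8-C7 and S3-C4, and none is drawn as breaking. C7-C4 drops to a single bond, and C8-N9, drawn triple in the nitrile sulfide, is drawn double in the product. The changed group sits directly on C4, a reacting atom that gains the bond to S3. Each product is a five-membered ring of S3, N9, C8, C7 and C4, with both methyl groups on C7 and with C4 drawn as a stereocentre.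

Either member's barrier starts from the separated molecules; no lower barrier is named where the two lie within 1.0 kcal/mol; the barriers are told in electronic energy, all of them at B3LYP-D3(BJ)/def2-SVP; the geometries come from the gas phase for both media. In the gas phase one finds a barrier of 4.6 kcal/mol for the dimethylcarbamoyl member and of 5.8 kcal/mol for the cyanomethyl member: the dimethylcarbamoyl member has the lower one, by 1.2 kcal/mol. The dimethylcarbamoyl member's barrier stands at 6.1 kcal/mol and the cyanomethyl member's at 7.4 kcal/mol in a conductor-like polarizable continuum model of toluene: the two lie 1.3 kcal/mol apart, and the dimethylcarbamoyl member has the lower barrier. The change from the gas phase to the conductor-like model of toluene moves the dimethylcarbamoyl member's barrier by +1.5 kcal/mol and the cyanomethyl member's by +1.6 kcal/mol; with its sign, as the cyanomethyl member's barrier less the dimethylcarbamoyl member's, the gap reads +1.2 kcal/mol and then +1.3 kcal/mol: a move of 0.1 kcal/mol. Among 522 counted pairs that 364 reactions of the class form, the median size of a barrier's move is 1.5 kcal/mol, that of a gap's move 0.3 kcal/mol; 0.6 kcal/mol or less holds for eight of ten gaps; among the 284 pairs with a called gap in the gas phase the order is the same in the conductor-like model of toluene for 258, the other way round for none and too close to call for 26; this pair is among those counted. As for a further pair of this class, the gap in the conductor-like model of toluene is estimated as the gap in the gas phase, plus or minus 0.6 kcal/mol in eight cases of ten; the barriers themselves move at least twice as far: 1.5 kcal/mol in the median against 0.3 kcal/mol; the 0.6 kcal/mol comes from the spread of the gaps' moves and holds nothing of the error of the continuum model. The gap of this pair moves by 0.1 kcal/mol, which lies within the 0.6 kcal/mol of eight in ten; and the order stands: the lower barrier is the dimethylcarbamoyl member's in the gas phase and in the conductor-like model of toluene.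

How often such an estimate holds was counted on some computed cases of the class; for further cases it may hold less often.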